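`[C@H]1(C=C2OC(=CC(=C2C(=C1OC)O)O)c1ccc(OC)cc1)[O:3][C@@H:5]1[O:8][C@H:4]([OH:11])[C@H:7]([C@@H:2]([OH:1])[C@@H:10]1[OH:6])[OH:9]`

I start with the rings. An all-carbon ring is fused to a ring holding an oxygen, and that oxygen ring carries a benzene ring with a methoxy group. From the saturated carbon of the all-carbon ring, O3 reaches over to C5 of a sugar ring. `[C@H]1(C=C2OC(=CC(=C2C(=C1OC)O)O)c1ccc(OC)cc1)[O:3][C@@H:5]1[O:8][C@H:4]([OH:11])[C@H:7]([C@@H:2]([OH:1])[C@@H:10]1[OH:6])[OH:9]` I read the moving part as the sugar ring, C5-C10-C2-C7-C4-O8. No bond forms or breaks: this is a tetrahydropyran ring passing out of its chair. I see that C5 and C4 flank O8, and each carries an oxygen. A neural network potential named OrbMol v2 yielded both geometries and energies. Now I place the groups around the ring. In the chair, O3 on C5 is equatorial, O6 on C10 is axial, O1 on C2 is axial, O9 on C7 is equatorial and O11 on C4 is equatorial. The path starts from this chair, which need not be the lower one.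

The forecaster began with the ring oxygen O8, noticing that both flanking carbons carried an oxygen, and reasoned that O3 on C5 and O11 on C4, both equatorial in the start chair, gained nothing from the lone pairs of the ring oxygen. The forecaster judged the chair further weakened by O6 and O1, which sat trans-diaxial on C10 and C2, pointed opposite ways, could not hydrogen bond to each other, and each met ring hydrogens in syn-axial contact. Leaving the chair therefore looked cheaper than in an ordinary all-equatorial sugar, as a twist-boat let O3 and O11 drift toward pseudo-axial places and let the diaxial pair turn gauche for a new hydrogen-bond chain. Against that the forecaster weighed the chain along O11, O9 and their neighbours, which had to be partly broken and rebuilt, and the eclipsing along C2-C7 and C10-C2 near the half-chair transition. The forecaster settled on a barrier somewhat below the usual value for a pyranose. The unsaturated ring on O3 was taken to stay turned away and add little. The product was placed only modestly above the start, with hydrogen-bond loss largely repaid by electronic gains.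

Now I turn to the calculation. The ring sets out as a chair and finishes as a boat-like form. The inverted chair lies beyond this step and was not computed. I follow the ring atoms from the start. C10-O6 turns as well on the way. What does the ring do at the top of the path? At the saddle point the total pucker of the ring comes to 0.55 Å; it is 0.57 Å in the chair and 0.69 Å in the boat-like form. I note the pedigree of these numbers. The potential was built to copy ωB97M-V/def2-TZVPD. What does the climb cost? Gas-phase electronic energy is meant, counted from the starting minimum. I read a 7.1 kcal/mol barrier. The barrier is that of a single initial conformer. Now I hold the forecast against it. The guess of 7.5 kcal/mol for the barrier lay 0.4 kcal/mol too high. Next I take the end point. Counted from the start, the final form is 2.9 kcal/mol higher. I also read off 4.2 kcal/mol for the reverse step. The guess of 2.5 kcal/mol for the end minus the start turned out 0.4 kcal/mol too low.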